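On seeing `N[NH:8][C:9](=[O:6])[CH:7]1[CH:1]=N1` set beside `N[NH:8]/[CH:1]=N/[CH:7]=[C:9]=[O:6]`, the forecaster thought of a small ring that should open readily. The reactant as drawn has a three-membered ring of C1, C7 and a nitrogen, with a double bond between that nitrogen and C1. C7 carries the carbonyl carbon C9, which bears O6 and the nitrogen N8, and N8 in turn carries a terminal amino group. In the product the ring is gone. The bond C1-C7 breaks, the bond N8-C9 breaks, and a new bond C1-N8 forms. N8 has thereby moved from the carbonyl carbon to the former ring carbon, and C7, C9 and O6 are left as a cumulated chain in which C9-C7 rises to a double bond.

The forecaster mistook the ring bond between the two carbons for the weakest link of the molecule, though the ring's carbon-nitrogen single bond is weaker, and so reasoned that stretching C1-C7 should cost little. It reasoned that the electrons left on C7 would flow toward the carbonyl group and help N8 to depart. The forecaster argued that the building of the cumulated chain would trail the opening of the ring. From this the ring bond was expected to be greatly stretched at the saddle point, while the amide bond was expected to be stretched only moderately. On the energy, the forecaster judged that asking a delocalised amide nitrogen to leave its carbonyl carbon in an awkward arrangement should be costly. It thought that the barrier would lie below that of a bare amide cleavage and above that of a simple ring opening. As to position, the forecaster pictured a transition state in the central region between the two ends of the path.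

The geometry comes first. At the saddle point the reacting atoms C1, C7, C9 and N8 form a ring of four atoms. For the ring bond, the optimised structures show a C1-C7 distance of 1.45 Å at the reactant end of the path and a C1-C7 distance of 1.59 Å at the transition state. The forecast of 2.05 Å for C1-C7 was 0.46 Å too long. The amide bond is the next to ask about. It begins with an N8-C9 distance of 1.38 Å at the reactant end of the path, and at the saddle point the calculation finds an N8-C9 distance of 2.16 Å at the transition state. On this distance, the forecast of 1.75 Å for N8-C9 was 0.41 Å too short. The new bond has a C1-N8 distance of 1.45 Å, against a C1-N8 distance of 1.37 Å at the product end of the path.

Lengths say where the atoms stand; how the bonding is shared among them is a separate question, and here by bond order is meant the Wiberg bond order in the IAO basis, by charge the IAO charge. Between the two breaking bonds, the bond order of C1-C7 at the transition state, 0.66, is larger than that of N8-C9, 0.25. The forming bond shows a bond order of 0.94 for C1-N8 at the transition state. Expressed as progress, C1-N8 stands at 79% of its change in bond order, and N8-C9 stands at 80% of its change in bond order. For the ring bond, C1-C7 stands at 34% of its change in bond order. As for the sequence, along the path C1-C7 lags behind N8-C9, and along the path C1-C7 lags behind C1-N8. Along the path the bonds change in one stage.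

The charges on the migrating nitrogen and on the carbon that receives it can be followed from the reactant. N8 carries -0.26 e on N8 at the reactant end of the path and -0.24 e on N8 at the transition state. C1 carries 0.03 e on C1 at the reactant end of the path and 0.16 e on C1 at the transition state.

The energies remain, and a convention is needed for them: what follows is electronic energy at B3LYP-D3(BJ)/def2-SVP in the gas phase wherever nothing else is named, with each barrier counted from the minimum at the reactant end of the path. Between the two ends, the path has a reaction energy in electronic energy between the minima at the two ends of the path at B3LYP-D3(BJ)/def2-SVP in the gas phase that comes to -10.1 kcal/mol. The climb to the four-membered saddle point comes out as a 50.6 kcal/mol barrier in electronic energy above the minimum at the reactant end of the path at B3LYP-D3(BJ)/def2-SVP in the gas phase. The blind forecast of 38.0 kcal/mol for the barrier in electronic energy above the minimum at the reactant end of the path at B3LYP-D3(BJ)/def2-SVP in the gas phase was 12.6 kcal/mol too low.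

Last is the place of the saddle point along the path. Over all three bonds, the three forming and breaking bonds have made 64% of their change in bond order on average at the transition state. With regard to position, the blind forecast that the transition state would be central does not hold: this is a late transition state.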